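`C/[N:2]=[N:6]/[C:9](O)=[CH2:1]`

The ring of atoms in which the bonds change has four members: C1, N2, N6 and C9. In the reactant `C/[N:2]=[N:6]/[C:9](O)=[CH2:1]` these four atoms stand in an open chain. The methylene carbon C1 is doubly bonded to C9, which also carries the hydroxyl group; C9 is singly bonded to N6, and N6 is doubly bonded to N2, which bears the methyl group. In the product `C[N:2]1[N:6]=[C:9](O)[CH2:1]1` the two ends of that chain are joined, and the molecule is a four-membered ring.

Read off the drawn structures, the changes are these. C1-N2 forms. C9-C1 drops to a single bond. C9-N6 rises to a double bond. N6-N2 drops to a single bond. One new bond is made and none is broken outright; the remaining three bonds exchange their orders around the ring.

The drawings leave several matters open. How high does the energy stand at a point where C1 and N2 are still apart? Where on the path does the transition state lie? How far has the new bond come there, and what is left to do near the product end? Does the path pass through one stage or through several?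

Two conventions are needed for what comes next. On the energies, unless something else is named, an energy here is an electronic energy at B3LYP-D3(BJ)/def2-SVP in the gas phase, and a barrier is counted from the minimum at the reactant end of the path. On the electronic descriptors, the bond orders are of Wiberg's kind, in the IAO basis and the charges are IAO charges.

The quantity to watch along the path is the separation of C1 and N2, along with the bond order between them. In the computed path, at 24% of the stretch of the path in which the bonds change the electronic energy at B3LYP-D3(BJ)/def2-SVP in the gas phase is 26.6 kcal/mol above the minimum at the reactant end of the path, with C1-N2 at 2.35 Å (bond order 0.23).

The next thing to look for is the top of the profile and the state of the new bond there. On its location, the transition state comes at 57% of the stretch of the path in which the bonds change. In terms of the bonds, judged by how far the bond changes have come, the transition state is central. For the ring-closing bond itself, C1-N2 reaches half of its change at 52% of the stretch of the path in which the bonds change. As to the form of the profile, the path has a single stage.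

The height of the profile can now be given. The calculation finds a barrier of 38.5 kcal/mol in electronic energy above the minimum at the reactant end of the path at B3LYP-D3(BJ)/def2-SVP in the gas phase. A single-point evaluation on the same geometries yields a barrier of 39.6 kcal/mol in electronic energy above the minimum at the reactant end of the path at ωB97M-V/def2-TZVP//B3LYP-D3(BJ)/def2-SVP in the gas phase.

What remains is the far side of the saddle point, where the question is how close C1 and N2 have come and where the energy stands near the end of the stretch. There, at 95% of the stretch of the path in which the bonds change the electronic energy at B3LYP-D3(BJ)/def2-SVP in the gas phase is 19.9 kcal/mol above the minimum at the reactant end of the path, with C1-N2 at 1.70 Å (bond order 0.92).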